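The bonds that have to be made and broken carry the atom labels of this reaction: `O=c1o[c:5](C(F)(F)F)[cH:7][cH:9][cH:3]1.CS[C:8]#[CH:2]>>CS[C:8]1=[CH:2][C@@H:3]2C(=O)O[C@@:5]1(C(F)(F)F)[CH:7]=[CH:9]2`. As drawn, from left to right, this step is a Diels-Alder reaction of a 2-pyrone with an alkyne.

Which bonds have to be made? Two: C3-C2 forms and C5-C8 forms, each joining an atom of one molecule to an atom of the other.

Which bonds have to be broken? None. Every bond of the two molecules stays in place, and some of them change order.

What are the two molecules? `O=c1o[c:5](C(F)(F)F)[cH:7][cH:9][cH:3]1` is a six-membered ring of five carbons and one oxygen. Its carbonyl carbon is bonded to C3 and to the ring oxygen, the ring oxygen is bonded to C5, and the ring runs from C5 through C7 and C9 back to C3. `CS[C:8]#[CH:2]` is a terminal alkyne with a triple bond between C8 and C2.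

What sits at the reacting atoms? C5 bears the trifluoromethyl group and the ring oxygen, and C3 bears a hydrogen and the carbonyl carbon. C8 bears a sulfur atom that carries a methyl group, and C2 bears a hydrogen.

Which bonds change order? Drawn with alternating bonds, the ring has double bonds at C7-C5 and C3-C9. C7-C5 drops to a single bond, and C3-C9 drops to a single bond. C9-C7 rises to a double bond. The triple bond C2-C8 becomes a double bond.

What is new in the product? `CS[C:8]1=[CH:2][C@H:3]2[CH:9]=[CH:7][C@:5]1(C(F)(F)F)OC2=O` holds a new six-membered carbon ring, C3, C2, C8, C5, C7 and C9, bridged between C3 and C5 by the carbonyl carbon and the ring oxygen. C3 now bears four single bonds, to hydrogen, the carbonyl carbon, C9 and C2. C5 now bears four single bonds, to the ring oxygen, the trifluoromethyl group, C7 and C8.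

The geometries come from B3LYP-D3(BJ)/def2-SVP; the barriers, electronic energies in the gas phase, count from the separated molecules. This step's barrier is 17.5 kcal/mol at B3LYP-D3(BJ)/def2-SVP and 21.2 kcal/mol at B3LYP-D3(BJ)/def2-TZVP: it moves by +3.7 kcal/mol. In its class, 163 steps computed alike, the same change comes to +3.7 kcal/mol in the median and to between +2.9 kcal/mol and +4.6 kcal/mol in eight of ten: this step lies inside that span. What to allow for on a next step of this class computed alike: 0.9 kcal/mol around the barrier at B3LYP-D3(BJ)/def2-SVP with the class's median added, as in eight of ten or more of these steps. For this step too the sum came within the allowance: 21.2 kcal/mol, 0.0 kcal/mol from its barrier at B3LYP-D3(BJ)/def2-TZVP; without the median added the miss is 3.7 kcal/mol; this step is one of the 163 steps counted.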